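The bonds to make and break carry their atom labels in the reaction as drawn: `N#C[CH-:8][NH+:2]=[CH2:3].C[CH3:1]>>C[CH2:1][CH2:3][NH:2][CH2:8]C#N`. The class of this step gathers steps that start from two molecules, drawn from a public data set and recomputed alike, in each of which, as here, a carbon-carbon bond forms, a carbon-hydrogen bond forms, a carbon-hydrogen bond breaks and a carbon-nitrogen double bond becomes a single bond. Of a structure only the changing bonds, and which of them have an atom in common, decide on membership; 9 non-hydrogen atoms is the largest member's size. The molecule on the left is a short open chain with two formal charges. C3 is a methylene end, doubly bonded to N2. N2 bears one hydrogen and the positive charge, and its other neighbour is C8. C8 bears the negative charge, one hydrogen and a cyano group. The second molecule is ethane, which is uncharged. Its reacting carbon is C1, which bears three hydrogens, H1 among them, and a methyl group. Between these two molecules, C1-H1 breaks and C8-H1 forms, with H1 ending on C8. The carbon that has lost H1 bonds to the methylene end, and C3-C1 forms. C3-N2 drops to a single bond. The product is a neutral open-chain amine. C3 now bears two hydrogens, N2 and C1, and C1 bears two hydrogens, C3 and its methyl group, which makes a propyl group on N2. N2 bears that propyl group, its hydrogen and C8, and C8 bears two hydrogens and the cyano group. Electronic energies in the gas phase, barriers from the separated molecules; both levels on geometries from B3LYP-D3(BJ)/def2-SVP. 46.4 kcal/mol at B3LYP/def2-SVP, 40.9 kcal/mol at B3LYP-D3(BJ)/def2-SVP: this step's barrier moves by -5.5 kcal/mol between the two. That move has a median of -5.5 kcal/mol in its class (54 steps computed alike) and runs from -7.0 kcal/mol to -4.3 kcal/mol in eight of ten: this step lies inside that span. To estimate the barrier at B3LYP-D3(BJ)/def2-SVP of a next step computed alike, take its barrier at B3LYP/def2-SVP, add the median of the class and keep 1.5 kcal/mol as allowance; eight of ten or more of the counted steps lay inside. For this step the sum of 46.4 kcal/mol and the median is 40.9 kcal/mol; the barrier at B3LYP-D3(BJ)/def2-SVP is 40.9 kcal/mol, 0.0 kcal/mol away, within the allowance; without the median the distance is 5.5 kcal/mol. This step is one of the 54 steps counted.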